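Two drawings open today's case, and you read them before anything else. `C/[CH:10]=[C:8](/C)[C@H:4](O)[CH:6]=O>>C[C@@H:10]([CH:6]=O)/[C:8](C)=[CH:4]\O` is the first reaction, and `N[C:9](N)=[CH:12][CH:11]=O>>N[CH:9](N)[CH:12]=[C:11]=O` is the second reaction.

Take the first reaction and read its left side with me. What goes in? One open chain, `C/[CH:10]=[C:8](/C)[C@H:4](O)[CH:6]=O`, with three groups you can name at once: an alkene, a hydroxyl group and an aldehyde. The alkene lies between C10 and C8. C10 carries a methyl group and one hydrogen. C8 carries a methyl group of its own and is joined to C4. C4 is a stereocentre: it holds the hydroxyl group, one hydrogen and the aldehyde carbon C6. C6 has its oxygen and its own hydrogen.

Now read the right side, `C[C@@H:10]([CH:6]=O)/[C:8](C)=[CH:4]\O`. The aldehyde group is still whole, oxygen and hydrogen in place, but it stands on another carbon. C4-C6 breaks and C6-C10 forms. The formyl group has walked from C4, at one end of a three-carbon unit, to C10 at the other end. The double bond moves the opposite way: C8-C10 drops to a single bond, and C4-C8 rises to a double bond. At the saddle point the reacting atoms C4, C6, C10 and C8 form a ring of four atoms. The product is an enol, with the hydroxyl group now on the doubly bonded carbon C4. C10 has become the stereocentre, with a methyl group, a hydrogen, the formyl group and C8 around it. Every hydrogen stays on the atom that held it at the start.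

Each barrier is counted from the minimum at the reactant end of the path; all stand at ωB97M-V/def2-TZVP on geometries from B3LYP-D3(BJ)/def2-SVP in the gas phase. Zero-point and thermal terms come from a frequency calculation at B3LYP-D3(BJ)/def2-SVP, at 298.15 K. The first reaction's barrier in kcal/mol: electronic energy 54.9; with zero-point energy 53.3; enthalpy 53.1; free energy (harmonic, 1 atm) 53.8; free energy (low modes after Grimme, 1 M) 53.6.

Turn to the second reaction. Its starting molecule, `N[C:9](N)=[CH:12][CH:11]=O`, is a chain of three carbon atoms. C9 carries two amino groups and is doubly bonded to C12. C12 has one hydrogen and is joined to the aldehyde carbon C11. C11 holds its oxygen and the hydrogen H11. You again have an alkene and an aldehyde, here joined directly, with nitrogen on the alkene in place of methyl groups.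

On the right, `N[CH:9](N)[CH:12]=[C:11]=O`, the three carbon atoms are linked the way they were, and what has moved is H11. C11-H11 breaks and C9-H11 forms. C9-C12 drops to a single bond and C11-C12 rises to a double bond. The ring at the saddle point has four atoms, C11, H11, C9 and C12. And what is there at the end that was missing at the start? A ketene: C11 is doubly bonded to C12 on one side and to oxygen on the other, and it bears no hydrogen. C9 is now a saturated carbon with two amino groups, the former H11 and C12 around it.

From electronic energy to free energy, the second reaction's barrier in kcal/mol reads 58.5 (electronic energy), 55.1 (zero-point energy added), 54.9 (enthalpy), 55.3 (free energy, harmonic, 1 atm), 55.3 (free energy, low modes after Grimme, 1 M). Moving the standard state from 1 atm to 1 M leaves both free-energy barriers as they are: in each reaction one species goes in and one saddle point comes out. Apart from the standard state, the last step moves the first reaction's barrier by -0.2 and the second's by 0.0 kcal/mol: the low modes' treatment after Grimme.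

Set the drawings next to each other. In both, something leaves one end of a three-carbon unit and arrives at the other end, the double bond moves over by one place, and four reacting atoms close a ring at the saddle point. Both rings contain an aldehyde carbon. In the first reaction the aldehyde carbon is the traveller and takes its oxygen and hydrogen along; in the second reaction it is the place that the traveller leaves. The substituents differ too: methyl groups and a hydroxyl group in one molecule, two amino groups in the other. One molecule has a stereocentre on either side of the arrow, the other has none. One ends as an enol that keeps its aldehyde, the other as a ketene. Keep all of these in view. Reading the lists of changing bonds, one or more of the bonds that form or break in the second reaction end at a hydrogen atom, in the first reaction none does; both start from one molecule and end as one.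

For the formyl shift and the hydrogen shift, the calculation finds that in electronic energy the second reaction's barrier is the higher by 3.6 kcal/mol, in free energy (low modes after Grimme, 1 M) by 1.7 kcal/mol: the gap has shrunk by 1.9 kcal/mol. Of the travelling formyl group and the travelling hydrogen you learn that zero-point energy shifts the second reaction's barrier by -3.4 and the first reaction's by -1.6 kcal/mol; 1.8 kcal/mol lies between the two steps, and the lower one is the second reaction's. Count the bonds to hydrogen off the drawings, ten in the hydroxy aldehyde and six in the diamino aldehyde: the first reaction has ten modes above 2,500 cm-1 in the reactant and ten at the saddle point; the second has six and five; in both the first count equals the number of bonds to hydrogen atoms. Keep your eye on C11-H11, the bond to hydrogen that breaks in the hydrogen shift. Split into two groups in the calculation, the modes above 2,500 cm-1 move the first reaction's barrier by +0.7 and the second's by -4.0 kcal/mol: the second reaction's part is the lower by 4.7 kcal/mol; all other modes together move the first's by -2.3 and the second's by +0.6 kcal/mol. Hydrogen travels in one of your two drawings, and the zero-point step is the lower where a hydrogen is among the atoms whose bonds form or break, as in 79 of 100 pairs of this kind. The modes above 2,500 cm-1 are the stretches of the bonds to hydrogen; in the second reaction the hydrogen whose bond breaks has no such stretch at the saddle point, and that stretch's zero-point energy comes off the barrier. Place the formyl shift beside its relatives: among the 2,894 reactions from one molecule with no hydrogen among the atoms whose bonds form or break, whose changing bonds close a ring of four, the zero-point step has a median of -1.9 and its first and last tenth at -3.3 and -0.8 kcal/mol: the first reaction's, -1.6 kcal/mol, lies between these two tenths. The hydrogen shift has a family of its own: among the 830 reactions from one molecule, where a hydrogen goes from carbon to carbon, the zero-point step has a median of -3.7 and its first and last tenth at -5.2 and -2.7 kcal/mol: the second reaction's, -3.4 kcal/mol, lies between these two tenths.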